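The step starts from two molecules and ends in two: `[H]/[N:8]=[C:6](\C)CC.O[CH2:7][CH2:1][NH2:3]>>CC[C:6](C)([NH2:8])[CH2:7]O.[NH:3]=[CH2:1]`. A class here gathers steps in which the same bonds change; in this step a carbon-carbon bond forms, a hydrogen-nitrogen bond forms, a carbon-carbon bond breaks, a hydrogen-nitrogen bond breaks, a carbon-nitrogen single bond becomes a double bond and a carbon-nitrogen double bond becomes a single bond; its fellow members are steps that start from two molecules, from a public data set, recomputed here. Membership goes by the changing bonds and by which of them share an atom, not by what else the molecules bear; the largest member has 10 non-hydrogen atoms.

C7-C6 and H3-N8 are the two bonds that form; C7-C1 and N3-H3 are the two that break. In the same step C1-N3 rises to a double bond and C6-N8 drops to a single bond. Neither starting molecule holds a ring, and neither carries a formal charge.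

One starting molecule is the imine of butanone. Its C6 carries a methyl group and an ethyl group, and N8, joined to C6 by the double bond, carries one hydrogen. The other is ethanolamine, a chain of two carbons with a hydroxyl group at one end and an amino group at the other. C7 carries the hydroxyl group and two hydrogens, C1 carries two hydrogens, and N3 carries two hydrogens, H3 among them. At the saddle point the reacting atoms C6, C7, C1, N3, H3 and N8 make up a ring of six atoms.

One product is methanimine, where C1 bears two hydrogens and N3 bears one. The other is an amino alcohol: C6 now bears the methyl group, the ethyl group, the amino group of N8 and the hydroxymethyl group of C7, and N8 now bears two hydrogens.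

In this class two molecules meet at the saddle point; its barriers here are measured from the separated molecules, at B3LYP-D3(BJ)/def2-SVP, on that level's own geometries and harmonic frequencies, each gas ideal at 1 atm, 298.15 K. To the electronic barrier are added the changes in zero-point energy and thermal enthalpy and the entropy term, which is minus the temperature times the change in entropy. A correction of +10.5 kcal/mol leads from this step's barrier of 70.8 kcal/mol in electronic energy to 81.3 kcal/mol in free energy. +12.8 kcal/mol is the entropy term by itself: where two molecules moved and turned freely, one unit does so at the saddle point, and the rest has become vibration. 91 of this class's steps give a median correction of +10.5 kcal/mol; their middle four fifths span +8.4 kcal/mol to +11.7 kcal/mol; the step told here lies inside that range. Adding 10.5 kcal/mol to the electronic barrier of each of these steps gave the one in free energy to within 2.1 kcal/mol in at least four cases in five: the margin to keep. 70.8 kcal/mol plus 10.5 kcal/mol makes 81.3 kcal/mol; computed: 81.3 kcal/mol; the gap, 0.0 kcal/mol, lies inside the margin. B3LYP-D3(BJ)/def2-SVP puts this step's electronic barrier too low: on the same geometries ωB97M-V/def2-TZVP gives 83.2 kcal/mol.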